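Which bonds have to be made, and which broken, between the labelled atoms of `C=C[C:2]#[N+:1][O-:7].COC[C:3]#[N:5]>>C=C[c:2]1[n:1][o:7][c:3](COC)[n:5]1`? The step drawn here, read from left to right, is a 1,3-dipolar cycloaddition of a nitrile oxide to a cyano group.

Two bonds have to be made: C2-N5 forms and O7-C3 forms. And which bonds are gone? None of the connections between labelled atoms is gone; the drawing asks for new connections alone. What are you looking at on the left? Two separate molecules. The first, `C=C[C:2]#[N+:1][O-:7]`, is the nitrile oxide: C2 carries a triple bond to N1, and N1, with a formal positive charge, is bonded to O7, with a formal negative charge. The second, `COC[C:3]#[N:5]`, is methoxyacetonitrile, and its cyano group is the triple bond N5-C3. On the right stands one molecule, `C=C[c:2]1[n:1][o:7][c:3](COC)[n:5]1`, an oxadiazole with a ring of five atoms and no formal charges. Walk round that ring and you meet C2, N1, O7, C3 and N5. Draw it with alternating bonds and you find C2-N1 and N5-C3, the two triple bonds of the left side, as ring double bonds. What sits at the two carbons that take the new bonds? C2 carries a vinyl group, and C3 carries a methoxymethyl group.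

In this class two molecules become one; the level is B3LYP-D3(BJ)/def2-SVP in the gas phase, for geometries and harmonic frequencies too; both reaction energies are taken between the separate, relaxed molecules of the two sides, the reactant side's energy being taken off the product side's; free energies are for ideal gases at 298.15 K, each species at 1 atm. The correction of this step is +17.8 kcal/mol: its reaction energy is -55.6 kcal/mol in electronic energy and -37.8 kcal/mol in free energy. Two molecules end as one, so free motion has turned into vibration: the entropy term alone comes to +14.7 kcal/mol; the remaining +3.1 kcal/mol of the correction comes from zero-point energy and thermal enthalpy. Whatever the class, over 22,021 computed steps in which two molecules become one, the largest with 28 non-hydrogen atoms, the corrections centre on a median of +18.1 kcal/mol, with four in five between +16.1 kcal/mol and +19.7 kcal/mol; for a step whose class is not counted, that gives: electronic reaction energy plus 18.1 kcal/mol, margin 2.0 kcal/mol. The margin is too narrow for some kinds of joining, though, whose correction is only about 15 kcal/mol. Within the class, over 66 counted steps, the correction has its median at +17.4 kcal/mol; +16.2 kcal/mol to +18.4 kcal/mol holds four of five; this step lies inside that range. The reaction energy in free energy of a further step of this class is estimated by its electronic reaction energy plus 17.4 kcal/mol, the margin being 1.2 kcal/mol, that range's farthest reach from its median; neither margin says how accurate a reaction energy is at this level: each measures the spread of the correction. On this step the coarser rule gives -37.5 kcal/mol against -37.8 kcal/mol computed: 0.3 kcal/mol apart, inside the coarser rule's margin of 2.0 kcal/mol. The class's rule, worked likewise: -55.6 kcal/mol plus 17.4 kcal/mol gives -38.2 kcal/mol, 0.4 kcal/mol from the computed -37.8 kcal/mol, inside the class's margin of 1.2 kcal/mol; here the coarser rule comes nearer.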